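The reactant `CCOC(=O)/[CH:5]=[CH:9]/[CH2:1][O:6][C:8](C)=[CH2:4]` is an open chain in which an oxygen atom, O6, links two unsaturated fragments. On one side O6 is bonded to C8, which carries a methyl group and a double bond to the terminal methylene C4. On the other side O6 is bonded to the methylene C1, which is joined to C9, and C9 is doubly bonded to C5. The ethyl ester group sits directly on C5. In the product `CCOC(=O)[C@H:5]([CH2:4][C:8](C)=[O:6])[CH:9]=[CH2:1]` the chain is connected differently. C4-C5 forms, and O6-C1 breaks. C8-O6 rises to a double bond and C1-C9 rises to a double bond. C4-C8 drops to a single bond and C9-C5 drops to a single bond. The ester-bearing C5 ends as a stereocentre that carries a vinyl group and the chain leading to the new ketone. At the transition state the reacting atoms form a ring of six atoms, in the boat shape, with the ester carbonyl group s-cis to the reacting double bond beside it.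

From the structures alone, the forecaster reasoned that a cyclic shift of three bonding pairs over six atoms should pass through a single transition state with no intermediate. On the height of the barrier, the forecaster argued that the methyl group on C8 should help, and that the ester group on C5 should make that carbon a good partner for C4 (probably a mistake, since the ester makes C9, not C5, the electrophilic end of that double bond). The forecaster thought that two things would count against this: the ester group would give up its conjugation with the migrating double bond, and the boat shape would cost extra energy relative to a chair. On the sequence, the forecaster judged the carbon-oxygen bond to be weak and polarised, and it reasoned that O6 would be gaining a carbonyl group as it let go, so the break should run ahead of the new carbon-carbon bond. The forecaster assumed a clearly exothermic reaction, so the transition state should not be late, and with the boat shape partly compensating it concluded that the position would be central.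

Two conventions are needed for following the path. For the energies, what follows is electronic energy at B3LYP-D3(BJ)/def2-SVP in the gas phase wherever nothing else is named, with each barrier counted from the minimum at the reactant end of the path. For the bonds, by bond order is meant the Wiberg bond order in the IAO basis.

The place to look at the reactant end is the gap between C4 and C5 and the link from O6 to C1: at 2% of the stretch of the path in which the bonds change the electronic energy at B3LYP-D3(BJ)/def2-SVP in the gas phase is 15.7 kcal/mol above the minimum at the reactant end of the path, with C4-C5 at 2.75 Å (bond order 0.03), O6-C1 at 1.48 Å (0.88). The top of the profile comes next, and the calculation puts there a 28.4 kcal/mol barrier in electronic energy above the minimum at the reactant end of the path at B3LYP-D3(BJ)/def2-SVP in the gas phase. A single-point energy on the same geometry yields a 35.2 kcal/mol barrier in electronic energy above the minimum at the reactant end of the path at ωB97M-V/def2-TZVP//B3LYP-D3(BJ)/def2-SVP in the gas phase. As to the height, the blind forecast of 34.0 kcal/mol for the barrier in electronic energy above the minimum at the reactant end of the path at B3LYP-D3(BJ)/def2-SVP in the gas phase lies 5.6 kcal/mol over the calculated value. Regarding where the summit stands among the bond changes, the blind forecast that the transition state would be central holds: judged by how far the bond changes have come, the transition state is central.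

Beyond the summit the same two distances remain the ones to watch: at 75% of the stretch of the path in which the bonds change the electronic energy at B3LYP-D3(BJ)/def2-SVP in the gas phase is 14.8 kcal/mol above the minimum at the reactant end of the path, with C4-C5 at 1.99 Å (bond order 0.70), O6-C1 at 2.31 Å (0.08). Now the sequence. The blind forecast that O6-C1 would change before C4-C5 along the path holds: along the path O6-C1 changes before C4-C5. The forecast that the path would run in one stage holds: the path has a single stage.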